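Exam question: the alkyne `C#CCC1OCCO1` and the sulfur compound `CSO` can add across the triple bond in two ways; which of the two has the lower barrier in the calculation, and what sets the two transition states apart?

Both paths start from the same two molecules, labelled `C1COC(C[C:8]#[CH:5])O1` and `C[S:3][OH:9]`. In the sulfur compound, S3 carries a methyl group and O9, and H9 sits on O9. The alkyne ends in the triple bond C8-C5: C5 is the terminal carbon and keeps its own hydrogen, and C8 is the internal carbon, which carries the methylene link to the ring. That ring has five atoms, two of them oxygen, and none of its bonds changes as drawn.

On both paths O9-H9 breaks, one carbon of the alkyne takes S3, the other takes H9, and C8-C5 drops to a double bond. Each path is drawn as one step that makes two new bonds and breaks one. O9 stays on S3 throughout and ends as the oxygen doubly bonded to sulfur.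

The fork lies in which carbon takes which atom. One path is drawn `C1COC(C[C:8]#[CH:5])O1.C[S:3][OH:9]>>C[S@@:3](/[CH:5]=[CH:8]/CC1OCCO1)=[O:9]`. Here C5-S3 forms at the terminal carbon and C8-H9 forms at the internal carbon, and the product is `C[S@:3](=[O:9])/[CH:5]=[CH:8]/CC1OCCO1`, with sulfur on C5 and the chain on C8. The other path is drawn `C1COC(C[C:8]#[CH:5])O1.C[S:3][OH:9]>>C[S@:3]([C:8](CC1OCCO1)=[CH2:5])=[O:9]`. Here C8-S3 forms at the internal carbon and C5-H9 forms at the terminal carbon, and the product is `[CH2:5]=[C:8](CC1OCCO1)[S@@:3](C)=[O:9]`, with sulfur and the chain both on C8 and a methylene end at C5.

Three questions stand open. What lengths do the changing bonds show at each transition state? What barrier does each path have from the shared starting molecules? What separates the two transition states?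

The saddle point of the path drawn with C5-S3 has 1.44 Å for C8-H9 and 2.34 Å for C5-S3 and 1.17 Å for O9-H9 at the transition state of the sulfur at less substituted carbon path. The saddle point of the path drawn with C8-S3 has 1.48 Å for C5-H9 and 2.38 Å for C8-S3 and 1.14 Å for O9-H9 at the transition state of the sulfur at more substituted carbon path.

Energies come next, and energies are given in electronic energy at ωB97M-V/def2-TZVP//B3LYP-D3(BJ)/def2-SVP in the gas phase and a barrier is counted from the separated molecules, unless something else is named. In the calculation, going from the sulfur at more substituted carbon path to the sulfur at less substituted carbon path raises the barrier in electronic energy above the separated molecules at ωB97M-V/def2-TZVP//B3LYP-D3(BJ)/def2-SVP in the gas phase by 2.2 kcal/mol, from 11.7 kcal/mol to 13.9 kcal/mol. The sulfur at more substituted carbon path is favoured over the sulfur at less substituted carbon path, of the paths computed. For the two products, the reaction energy in electronic energy between the separate, relaxed molecules of the two sides at ωB97M-V/def2-TZVP//B3LYP-D3(BJ)/def2-SVP in the gas phase on the sulfur at less substituted carbon path, -31.4 kcal/mol, is higher than that on the sulfur at more substituted carbon path, -32.7 kcal/mol.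

What separates the transition states? The charges are IAO charges and the bond orders are of Wiberg's kind, in the IAO basis, at B3LYP-D3(BJ)/def2-SVP. As for their position along the path, the transition state of the sulfur at more substituted carbon path is early, while the transition state of the sulfur at less substituted carbon path is central.

How far has the transfer of H9 come on each path? At the transition state of the sulfur at more substituted carbon path, O9-H9 and C5-H9 are about equally far along, and at the transition state of the sulfur at less substituted carbon path, O9-H9 and C8-H9 are about equally far along.

How are the two alkyne carbons charged on each path? One saddle point carries a charge of -0.36 e on C5 at the transition state of the sulfur at more substituted carbon path and a charge of -0.04 e on C8. The other carries a charge of -0.22 e on C5 at the transition state of the sulfur at less substituted carbon path and a charge of -0.16 e on C8. For the incoming atoms, the two paths are about the same in the charge on S3, the charge on O9 and the charge on H9, all at the transition state.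

Beside the gap given with the verdict stands a second comparison of the same two paths: the barrier in electronic energy above the separated molecules at B3LYP-D3(BJ)/def2-SVP in the gas phase on the sulfur at more substituted carbon path, 4.9 kcal/mol, is lower than that on the sulfur at less substituted carbon path, 6.9 kcal/mol.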